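What exactly is drawn? The reaction reads `C=C1C=C([C@H](CCCCC)[OH:6])C(=O)O1.Cn1cc[n+:7]([C:8](C)=O)c1.CC(C)C(=O)[O-:1]>>C=C1C=C([C@H](CCCCC)[O:6][C:8](C)=O)C(=O)O1.CC(C)C(=O)[OH:1].Cn1cc[n:7]c1`. The substrate carries the hydroxyl group O6-H6 on the carbon that bears the pentyl chain, and that carbon is attached to a five-membered ring holding a ring oxygen, a carbonyl group and an exocyclic methylene group. The acetyl methylimidazolium has its acetyl carbon C8 on the ring nitrogen N7, which bears the formal positive charge. The isobutyrate bears the formal negative charge on O1. O6-C8 forms and H6-O1 forms; C8-N7 breaks and O6-H6 breaks. In kind, the step is an acyl transfer from an acyl imidazolium ion to an alcohol, with a carboxylate taking the proton.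

What can be argued from the drawings alone? The forecaster was shown the drawings, the bonds that change, the method and what was asked, and no number. The forecaster reasoned that the reactants should lie as an ion pair in the gas phase, with the carboxylate bound by electrostatics to the cation. It reasoned that this binding should be partly given up as charge is neutralised. The forecaster thought that a highly electrophilic acyl group and an excellent leaving group should keep the intrinsic barrier down.

And what lengths should the forming bonds have at the saddle point? The forecaster argued that a neutral hydroxyl adding to the carbonyl would build up an unfavourable oxonium centre. It reasoned that the alcohol should therefore be substantially deprotonated at the transition state. It expected H6 to sit closer to O1 than to O6, with H6-O1 slightly stretched relative to a normal acid hydroxyl bond. The forecaster pictured O6-C8 as a partial bond, with C8 pyramidalising toward a tetrahedral arrangement. It expected that length to be clearly longer than the final ester bond and inside the contact distance.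

Now each of these claims has to face a number. How is a height to be read at all? The scale is gas-phase electronic energy, from the minimum at the start of the path; at the start of the path the molecules lie together as one complex. The source of both energies and geometries is OrbMol v2 (a neural network potential). The potential approximates ωB97M-V with def2-TZVPD. A small network trained on related steps at the potential's target DFT level corrected each electronic energy.

So what is the barrier? The step has a 7.4 kcal/mol barrier. The blind forecast of 13.0 kcal/mol for the barrier ended up 5.6 kcal/mol too high. The barrier starts from a single arrangement and conformer of the partners, and a lower one is not ruled out.

And what separates the two sides of the step in energy? The computation shows a reaction energy that comes to -12.6 kcal/mol, from the first minimum to the last, the products lying together as one complex.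

Which geometry goes with that barrier? Take the breaking bonds. The optimised structures show a C8-N7 length of 1.46 Å at the path's reactant end and O6-H6 at 1.02 Å at the path's reactant end. Then come C8-N7 at 1.51 Å at the saddle and O6-H6 at 1.37 Å at the saddle point. How much bonding remains in them? The bond orders are Wiberg values, from GFN2-xTB. Those same bonds show a bond order of 0.84 for C8-N7 at the transition state and a bond order of 0.24 for O6-H6.

What of the new bond at C8? The computation gives a bond order of 0.31 for O6-C8 and O6-C8 at 1.98 Å at the saddle point. The guess of 1.75 Å for O6-C8 came out 0.23 Å too short. The ester shows an O6-C8 length of 1.37 Å at the path's end.

What remains is H6-O1. The acid shows H6-O1 of length 0.98 Å at the product end. The counterpart figures are a bond order of 0.59 for H6-O1 at the saddle and H6-O1 at 1.09 Å in the transition structure. The guess of 1.12 Å for H6-O1 turned out 0.03 Å too long. Zero-point energy is missing from the electronic energies, and a hydrogen moves in this step. The path ends with the imidazole off the carbon, and a shallow adduct in between cannot be ruled out at the reference level.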